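Student: Looking at `COc1ccc([C:8]2=[C:7](C)[CH2:3][N:6]=[N:9][CH2:1]2)cc1>>COc1ccc([C:8]([C:7](C)=[CH2:3])=[CH2:1])cc1.[N:6]#[N:9]`, which bonds have to be made and broken, and how does the barrier of this step depend on the calculation?

Tutor: Two bonds have to break, C3-N6 and C1-N9. The step drawn here, read from left to right, is a retro-Diels-Alder loss of dinitrogen from a 3,6-dihydropyridazine to a diene. Now take the reactant, `COc1ccc([C:8]2=[C:7](C)[CH2:3][N:6]=[N:9][CH2:1]2)cc1`, piece by piece. Apart from its benzene ring it holds a ring of six atoms, running C1, C8, C7, C3, N6, N9 and back to C1. That ring has two double bonds, one between N6 and N9 and one between C7 and C8. C1 and C3 are methylene carbons, each with two hydrogens: C1 links C8 to N9, and C3 links C7 to N6. C7 bears a methyl group. C8 bears the benzene ring, which carries a methoxy group in the para position. Neither nitrogen bears a hydrogen or a substituent; each has only its two ring neighbours. The two breaking bonds are the ones that tie the nitrogen pair to the two methylene carbons. With C3-N6 and C1-N9 gone, the six-membered ring is open and the nitrogen pair leaves as a separate molecule, `[N:6]#[N:9]`, in which N9-N6 rises to a triple bond. In the diene `[CH2:3]=[C:7](C)[C:8](=[CH2:1])c1ccc(OC)cc1`, C3-C7 rises to a double bond, C8-C1 rises to a double bond, and C7-C8 drops to a single bond. The changes join no pair of atoms that was unbonded in the reactant: each of these bonds is already present in the ring.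

On geometries from B3LYP-D3(BJ)/def2-SVP throughout: electronic energies in the gas phase, with barriers from the reactant at its lowest located minimum. Between B3LYP-D3(BJ)/def2-SVP and B3LYP-D3(BJ)/def2-TZVP this step's barrier moves by -1.7 kcal/mol: from 12.0 kcal/mol to 10.3 kcal/mol. Over 326 steps of the class, computed alike, that change has a median of -1.7 kcal/mol; its middle eight tenths run from -2.0 kcal/mol to -1.2 kcal/mol: this step lies inside that span. In eight of ten or more of these steps the class's median, added to the barrier at B3LYP-D3(BJ)/def2-SVP, gave the barrier at B3LYP-D3(BJ)/def2-TZVP to within 0.5 kcal/mol: on a next step of the class computed alike allow for that much. For this step too the sum came within the allowance: 10.3 kcal/mol, 0.0 kcal/mol from its barrier at B3LYP-D3(BJ)/def2-TZVP.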